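Student: How high is the barrier when `C=C/C=C/F` adds to `CC(=O)/C=C/C(F)(F)F`, and how does that number depend on the level of theory named beside it?

Tutor: Let us begin with the two molecules as drawn. The diene `F/[CH:9]=[CH:2]/[CH:3]=[CH2:1]` is a chain of four carbon atoms, C1, C3, C2 and C9. C1 is an unsubstituted methylene end, and C9 at the other end bears a fluorine atom. In `CC(=O)/[CH:4]=[CH:6]/C(F)(F)F` the double bond lies between C4 and C6. C4 bears the acetyl group and C6 bears the trifluoromethyl group.

Now compare this with the product `CC(=O)[C@H:4]1[CH2:1][CH:3]=[CH:2][C@H:9](F)[C@@H:6]1C(F)(F)F`. C1-C4 forms, and C9-C6 forms as well, so the methylene end is joined to the carbon with the acetyl group, and the carbon with the fluorine atom is joined to the carbon with the trifluoromethyl group. C3-C2 rises to a double bond. C1-C3 drops to a single bond, C2-C9 drops to a single bond, and C4-C6 drops to a single bond. The product is a cyclohexene that carries the acetyl group, the trifluoromethyl group and the fluorine atom on three neighbouring ring carbons.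

At the saddle point the reacting atoms form a ring of six atoms; the diene is s-cis there and the approach is exo. The saddle point and the minima on both sides were optimised at B3LYP-D3(BJ)/def2-SVP in the gas phase. Every other level is a single point on those geometries.

Two questions are open. How high is the barrier at each of these levels? By how much does each of them differ from the geometry's own level?

Before any energy, the convention: barriers are counted from the separated molecules; unless something else is named they are given in electronic energy, in the gas phase, at B3LYP-D3(BJ)/def2-SVP.

For the climb to this saddle point, the barrier in electronic energy above the separated molecules in the gas phase, always with the saddle point and the minima on both sides as optimised at B3LYP-D3(BJ)/def2-SVP, comes to 7.4 kcal/mol at B3LYP-D3(BJ)/def2-SVP, 18.5 kcal/mol at B3LYP/def2-SVP, 8.9 kcal/mol at M06-2X/6-31G(d), 13.5 kcal/mol at M06-2X/def2-TZVP and 11.5 kcal/mol at ωB97X-D/def2-SVP.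

The reaction energies deserve a paragraph of their own. The geometry's own level yields a reaction energy in electronic energy between the separate, relaxed molecules of the two sides at B3LYP-D3(BJ)/def2-SVP in the gas phase that comes to -47.6 kcal/mol. Leaving out the dispersion term, one obtains a reaction energy in electronic energy between the separate, relaxed molecules of the two sides at B3LYP/def2-SVP//B3LYP-D3(BJ)/def2-SVP in the gas phase that comes to -37.9 kcal/mol. Next comes a reaction energy in electronic energy between the separate, relaxed molecules of the two sides at M06-2X/6-31G(d)//B3LYP-D3(BJ)/def2-SVP in the gas phase that comes to -54.3 kcal/mol. Then there is a reaction energy in electronic energy between the separate, relaxed molecules of the two sides at M06-2X/def2-TZVP//B3LYP-D3(BJ)/def2-SVP in the gas phase that comes to -46.6 kcal/mol. The remaining single point has a reaction energy in electronic energy between the separate, relaxed molecules of the two sides at ωB97X-D/def2-SVP//B3LYP-D3(BJ)/def2-SVP in the gas phase that comes to -54.8 kcal/mol.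

Now the shifts of the barrier, in the same order of levels. As for the dispersion term, at B3LYP-D3(BJ)/def2-SVP, in electronic energy, the D3(BJ) dispersion term lowers the barrier, counted from the separated molecules, by 11.1 kcal/mol. Going from B3LYP-D3(BJ)/def2-SVP to M06-2X/6-31G(d)//B3LYP-D3(BJ)/def2-SVP, in electronic energy in the gas phase, raises the barrier, counted from the separated molecules, by 1.5 kcal/mol. Going from B3LYP-D3(BJ)/def2-SVP to M06-2X/def2-TZVP//B3LYP-D3(BJ)/def2-SVP, in electronic energy in the gas phase, raises the barrier, counted from the separated molecules, by 6.1 kcal/mol. Going from B3LYP-D3(BJ)/def2-SVP to ωB97X-D/def2-SVP//B3LYP-D3(BJ)/def2-SVP, in electronic energy in the gas phase, raises the barrier, counted from the separated molecules, by 4.1 kcal/mol.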